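`CO[C:6](C)=[C:9]=O.C1C[CH:7]=[CH:4]1>>CO[C@:6]1(C)[C:9](=O)[C@H:4]2CC[C@@H:7]12`

`C[C:6](C)=[C:9]=O.C1C[CH:7]=[CH:4]1>>C[C:6]1(C)[C:9](=O)[C@H:4]2CC[C@@H:7]12`

The two reactions shown share their class: either one, taken from left to right as drawn, is a [2+2] cycloaddition of a ketene with an alkene to a cyclobutanone.

One group on C6 separates the two reactions: the methoxy member carries a methoxy group there, and the methyl member carries a methyl group in that place. The left-hand side of each reaction holds two separate molecules. One is a ketene, with C6 double-bonded to C9 and C9 double-bonded to an oxygen atom; C6 also bears a methyl group in both members. The other is cyclobutene, whose one double bond is C4-C7. The right-hand side of each reaction holds a single bicyclic ketone, in which two four-membered rings share an edge. It has two bonds that the left-hand side lacks: C6-C7 forms and C9-C4 forms. C6-C9 drops to a single bond, and C4-C7 drops to a single bond. C6, C9, C4 and C7 make up the cyclobutanone ring, and C4-C7 is the shared edge. The changed group sits directly on C6, an atom whose bonds change, on both sides of the reaction: on the left on the ketene carbon double-bonded to C9, on the right on the ring carbon next to the carbonyl carbon C9. In the methoxy member, the oxygen atom of the group is the atom bonded to C6.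

The four reaction energies are electronic energies, computed at B3LYP-D3(BJ)/def2-SVP; the four numbers rest on the structures optimised in the gas phase; a difference of 1.0 kcal/mol or less is too close to call; above that, the lower reaction energy is the more negative or less positive one; a reaction energy is, for both members, the difference between the separate, relaxed molecules of the two sides, left-hand side subtracted from right-hand side.

Taken in the gas phase, the reaction energy is -40.1 kcal/mol in the methoxy member's case and -33.2 kcal/mol in the methyl member's: a difference of 6.9 kcal/mol, and the methoxy member lies lower.

In a conductor-like polarizable continuum model of acetonitrile the methoxy member shows a reaction energy of -40.7 kcal/mol, the methyl member one of -34.4 kcal/mol: the methoxy member is lower in reaction energy by 6.3 kcal/mol.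

Subtracting the methoxy member's reaction energy from the methyl member's gives the energy of a formal exchange: the methyl member's reaction forwards, the methoxy member's backwards.

From the gas phase to the conductor-like model of acetonitrile, -0.6 kcal/mol is the shift of the methoxy member's reaction energy and -1.2 kcal/mol that of the methyl member's; the difference reads +6.9 kcal/mol in the gas phase and +6.3 kcal/mol in the conductor-like model of acetonitrile and so changes by 0.6 kcal/mol.

Within the class (45 counted pairs from 58 reactions), the median sizes are 1.5 kcal/mol for the shift of a reaction energy and 0.5 kcal/mol for the change of a difference; in eight pairs out of ten the change stays at 0.8 kcal/mol or less; a lower member is named in the gas phase in 39 pairs; in the conductor-like model of acetonitrile that member stays lower in 39, gives way in none, and the call is too close in none; this pair was itself counted.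

Given a further pair from this class, take the difference as it stands in the gas phase and use that value in the conductor-like model of acetonitrile: eight pairs out of ten stay within 0.8 kcal/mol; in 39 of the 39 ranked pairs the lower member stays the same; one reaction energy alone shifts by 1.5 kcal/mol in the median, at least double the 0.5 kcal/mol of a difference; agreement between the two settings is counted; the accuracy of the continuum model is a separate matter.

This pair: a change of 0.6 kcal/mol in the difference, within the 0.8 kcal/mol that covers eight pairs in ten; and the methoxy member keeps the lower reaction energy from the gas phase to the conductor-like model of acetonitrile.

How often such an estimate holds was counted on some computed cases of the class; for further cases it may hold less often.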